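In `Brc1ccc(/[CH:4]=[CH:9]\[CH2:5][O:7][CH:3]=[CH2:2])cc1` the oxygen O7 joins a vinyl group, C3 and C2, to an allyl chain that runs from the methylene carbon C5 through C9 to C4. C4 carries the bromophenyl ring, and the C9-C4 double bond is drawn cis. In the product `Brc1ccc([C@@H:4]([CH2:2][CH:3]=[O:7])[CH:9]=[CH2:5])cc1` the carbon C4 is a stereocentre that bears the ring, a terminal vinyl group and a methylene carbon next to an aldehyde. Reading one drawing against the other, C2-C4 forms and O7-C5 breaks. C3-O7 rises to a double bond and C5-C9 rises to a double bond. C2-C3 drops to a single bond and C9-C4 drops to a single bond. The six reacting atoms C2, C3, O7, C5, C9 and C4 close a ring of six at the transition state, and the path treated here passes through its boat shape.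

From the structures alone, the forecaster reasoned that eclipsing along the partial bonds and a close approach of the flagpole positions should put the boat above the chair. It reasoned that the aryl ring on C4 would stabilise radical-like character there, while the conjugation of ring and alkene would be given up. The cis alkene was expected to destabilise the reactant somewhat and so to help the barrier. For the reaction energy, the forecaster argued that trading an enol ether for a carbonyl group should release much energy. It thought that the lost conjugation would take part of this back, and that relief of the cis arrangement would partly offset the loss.

A convention comes before any number: unless something else is named, an energy here is an electronic energy at ωB97M-V/def2-TZVP on geometries from B3LYP-D3(BJ)/def2-SVP in the gas phase, and a barrier is counted from the reactant at its lowest located minimum. For the climb to the boat saddle point the calculation gives a barrier of 40.8 kcal/mol in electronic energy above the reactant at its lowest located minimum at ωB97M-V/def2-TZVP//B3LYP-D3(BJ)/def2-SVP in the gas phase. The blind forecast of 33.0 kcal/mol for the barrier in electronic energy above the reactant at its lowest located minimum at ωB97M-V/def2-TZVP//B3LYP-D3(BJ)/def2-SVP in the gas phase was 7.8 kcal/mol too low. On the energy of the whole step, the blind forecast of -15.0 kcal/mol for the reaction energy in electronic energy between the separate, relaxed molecules of the two sides at ωB97M-V/def2-TZVP//B3LYP-D3(BJ)/def2-SVP in the gas phase was 0.7 kcal/mol too high, which counts as a hit.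

The same saddle point can be quoted in other kinds of energy. With vibrations included, going from electronic energy to electronic energy with zero-point energy at B3LYP-D3(BJ)/def2-SVP in the gas phase lowers the barrier, counted from the reactant at its lowest located minimum, by 2.1 kcal/mol. Going from electronic energy to enthalpy at B3LYP-D3(BJ)/def2-SVP in the gas phase lowers the barrier, counted from the reactant at its lowest located minimum, by 2.3 kcal/mol. The free energy of activation is the difference in free energy between the transition state and the chosen starting point, the quantity that enters the rate constant in transition state theory. Here the result is a barrier of 39.3 kcal/mol in free energy (harmonic, 1 atm) above the reactant at its lowest located minimum at ωB97M-V/def2-TZVP//B3LYP-D3(BJ)/def2-SVP in the gas phase. Treating the low modes differently leads to a barrier of 39.1 kcal/mol in free energy (low modes after Grimme, 1 atm) above the reactant at its lowest located minimum at ωB97M-V/def2-TZVP//B3LYP-D3(BJ)/def2-SVP in the gas phase. At the other standard state the harmonic value is a barrier of 39.3 kcal/mol in free energy (harmonic, 1 M) above the reactant at its lowest located minimum at ωB97M-V/def2-TZVP//B3LYP-D3(BJ)/def2-SVP in the gas phase.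

The starting point of the count is the remaining choice. Following the path back from the saddle point ends in a minimum of its own, and counting from it yields a barrier of 40.4 kcal/mol in electronic energy above the minimum at the reactant end of the path at ωB97M-V/def2-TZVP//B3LYP-D3(BJ)/def2-SVP in the gas phase.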